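Start with the structures, class, and read them with me: `CS[C:9]([O:7][C@@H:5](CC(=O)C(F)(F)F)[CH2:1]C)=[S:2]>>C/[CH:1]=[CH:5]/CC(=O)C(F)(F)F.CS[C:9](=[O:7])[SH:2]`. What sits on the reacting atoms? C5 carries O7 and a methylene group, and that methylene leads on to a trifluoromethyl ketone. Next to it stands C1, which carries a methyl group and H1. O7 ties C5 to C9, and C9 bears a methylthio group as well as the doubly bonded S2.

As drawn, from left to right, this step is a Chugaev elimination.

Now, what has to change? You can read that off the two sides. The H1-S2 bond forms, and the H1-C1 and C5-O7 bonds break. C1-C5 rises to a double bond, O7-C9 rises to a double bond, and C9-S2 drops to a single bond. Trace the atoms S2, H1, C1, C5, O7 and C9 and you have the ring of six atoms at the transition state.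

What could you say about the energy from the structures alone? The forecaster reasoned that the barrier would be governed by the partial breaking of two single bonds at once. It thought that such a cyclic elimination would need heating. For the overall step, the forecaster reasoned that trading a carbon-sulfur double bond for a carbon-oxygen double bond would be strongly favorable. It reasoned that this gain would roughly compensate the loss of the carbon-oxygen and carbon-hydrogen single bonds against the weaker pi bond and sulfur-hydrogen bond formed. The step was expected to be mildly downhill in electronic energy.

Now to the calculation. The setting, unless another is named: electronic energy, ωB97M-V/def2-TZVP//B3LYP-D3(BJ)/def2-SVP, the gas phase, with a barrier measured from the reactant at its lowest located minimum.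

With that settled, the calculation finds a barrier that comes to 42.7 kcal/mol in electronic energy above the reactant at its lowest located minimum at ωB97M-V/def2-TZVP//B3LYP-D3(BJ)/def2-SVP in the gas phase. As for the height, the blind forecast of 39.0 kcal/mol for the barrier in electronic energy above the reactant at its lowest located minimum at ωB97M-V/def2-TZVP//B3LYP-D3(BJ)/def2-SVP in the gas phase proved 3.7 kcal/mol too low.

But is that the only barrier you can quote? Switch to zero-point energy and you meet a barrier that comes to 38.3 kcal/mol in electronic energy with zero-point energy above the reactant at its lowest located minimum at ωB97M-V/def2-TZVP//B3LYP-D3(BJ)/def2-SVP in the gas phase.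

The enthalpy of activation is the enthalpy of the saddle point minus that of the reactant, where each enthalpy is the electronic energy plus the zero-point and thermal energy and the pressure-volume term. The calculation reports a barrier that comes to 38.5 kcal/mol in enthalpy above the reactant at its lowest located minimum at ωB97M-V/def2-TZVP//B3LYP-D3(BJ)/def2-SVP in the gas phase. For the geometry method by itself, the barrier, counted from the reactant at its lowest located minimum, falls by 4.2 kcal/mol when enthalpy takes the place of electronic energy at B3LYP-D3(BJ)/def2-SVP in the gas phase.

And free energy? Here you find a barrier that comes to 37.5 kcal/mol in free energy (harmonic, 1 atm) above the reactant at its lowest located minimum at ωB97M-V/def2-TZVP//B3LYP-D3(BJ)/def2-SVP in the gas phase. What about the low modes? The next entry is a barrier that comes to 37.9 kcal/mol in free energy (low modes after Grimme, 1 atm) above the reactant at its lowest located minimum at ωB97M-V/def2-TZVP//B3LYP-D3(BJ)/def2-SVP in the gas phase. For the geometry method by itself, the barrier, counted from the reactant at its lowest located minimum, falls by 4.8 kcal/mol when free energy (low modes after Grimme, 1 atm) takes the place of electronic energy at B3LYP-D3(BJ)/def2-SVP in the gas phase. And the standard state? You arrive at a barrier that comes to 37.5 kcal/mol in free energy (harmonic, 1 M) above the reactant at its lowest located minimum at ωB97M-V/def2-TZVP//B3LYP-D3(BJ)/def2-SVP in the gas phase, and beside it a barrier that comes to 37.9 kcal/mol in free energy (low modes after Grimme, 1 M) above the reactant at its lowest located minimum at ωB97M-V/def2-TZVP//B3LYP-D3(BJ)/def2-SVP in the gas phase.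

Where does the step lead?

The step has a 2.0 kcal/mol reaction energy in electronic energy between the minima at the two ends of the path at ωB97M-V/def2-TZVP//B3LYP-D3(BJ)/def2-SVP in the gas phase.

The geometry method has a 1.4 kcal/mol reaction energy in electronic energy between the minima at the two ends of the path at B3LYP-D3(BJ)/def2-SVP in the gas phase.

The calculation also reports a 13.3 kcal/mol reaction energy in electronic energy between the separate, relaxed molecules of the two sides at ωB97M-V/def2-TZVP//B3LYP-D3(BJ)/def2-SVP in the gas phase.

The blind forecast of -4.0 kcal/mol for the reaction energy in electronic energy between the separate, relaxed molecules of the two sides at ωB97M-V/def2-TZVP//B3LYP-D3(BJ)/def2-SVP in the gas phase proved 17.3 kcal/mol too low.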